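Let us begin with what the drawing hands us. On the left of the board we put `CC/[CH:8]=[N+:3](/C)[CH2-:6]`. Its three-atom chain runs C8, N3, C6. C8 carries an ethyl group and one hydrogen, N3 carries a methyl group and the formal positive charge, and C6 is a bare methylene end with the formal negative charge. Beside it we put `c1cc([C:1]#[CH:4])co1`, a terminal alkyne. C1 is the inner alkyne carbon and bears the furan ring, and C4 is the outer carbon and bears a single hydrogen.

We have two ends on each partner, and two ways of joining them. Each way forms two new bonds and closes a ring of five atoms, made of C8, N3, C6 and the two alkyne carbons. On one way, the ethyl-bearing carbon meets the furyl-bearing carbon: `CC/[CH:8]=[N+:3](/C)[CH2-:6].c1cc([C:1]#[CH:4])co1>>CC[C@H:8]1[N:3](C)[CH2:6][CH:4]=[C:1]1c1ccoc1`. C8-C1 forms and C6-C4 forms, and we call this the substituted carbon at substituted carbon path. Its product is `CC[C@@H]1C(c2ccoc2)=CCN1C`, with the ethyl group and the furan ring on neighbouring ring carbons. On the other way, the ethyl-bearing carbon meets the carbon with the hydrogen: `CC/[CH:8]=[N+:3](/C)[CH2-:6].c1cc([C:1]#[CH:4])co1>>CC[C@H:8]1[N:3](C)[CH2:6][C:1](c2ccoc2)=[CH:4]1`. C8-C4 forms and C6-C1 forms, and this is the substituted carbon at unsubstituted carbon path. Its product is `CC[C@@H:8]1[CH:4]=[C:1](c2ccoc2)[CH2:6][N:3]1C`, where C4 stands between the ethyl-bearing carbon and the furyl-bearing carbon.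

What would one expect from these structures alone? The forecaster reasoned that the occupied orbital of the three-atom partner would dominate the meeting. It thought that C6 would lead the attack, with the larger coefficient and the freer surroundings. The forecaster reasoned that the furan ring would place the larger accepting coefficient on C4. The forecaster expected that the pairing of C6 with C4 would count for more than the nearness of the ethyl group and the furan ring. The forecaster expected that the substituted carbon at substituted carbon path would have the lower barrier.

The level is ωB97M-V/def2-TZVP//B3LYP-D3(BJ)/def2-SVP in the gas phase, the energies are given in electronic energy and a barrier is counted from the separated molecules, unless something else is named. The blind forecast that the substituted carbon at substituted carbon path would have the lower barrier does not hold: the barrier in electronic energy above the separated molecules at ωB97M-V/def2-TZVP//B3LYP-D3(BJ)/def2-SVP in the gas phase on the substituted carbon at substituted carbon path, 1.6 kcal/mol, and that on the substituted carbon at unsubstituted carbon path, 2.4 kcal/mol, are about the same. On the gap itself, the barrier in electronic energy above the separated molecules at ωB97M-V/def2-TZVP//B3LYP-D3(BJ)/def2-SVP in the gas phase of the substituted carbon at unsubstituted carbon path and that of the substituted carbon at substituted carbon path lie 0.8 kcal/mol apart, which counts as about the same. The substituted carbon at substituted carbon path and the substituted carbon at unsubstituted carbon path lie too close to name a winner.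

Next we turn to the two saddle points. Charges are IAO charges and bond orders are Wiberg bond orders in the IAO basis, at B3LYP-D3(BJ)/def2-SVP. The transition state is early in both paths. We read the forming bonds pair by pair. For the pair on the ethyl and furan side, C8-C1 stands at 14% of its change in bond order at the transition state of the substituted carbon at substituted carbon path, and C6-C4 stands at 21% of its change in bond order. For the other pair, C8-C4 stands at 21% of its change in bond order at the transition state of the substituted carbon at unsubstituted carbon path, and C6-C1 stands at 17% of its change in bond order.

Now the two alkyne carbons. One saddle point shows C1 with a charge of -0.08 e at the transition state of the substituted carbon at substituted carbon path and C4 with a charge of -0.24 e. The other shows C1 with a charge of -0.08 e at the transition state of the substituted carbon at unsubstituted carbon path and C4 with a charge of -0.25 e. For the two ends of the three-atom chain, the two paths are about the same in the charge on C8 and the charge on C6, all at the transition state.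

We then look across to the two ring products. The reaction energy in electronic energy between the separate, relaxed molecules of the two sides at ωB97M-V/def2-TZVP//B3LYP-D3(BJ)/def2-SVP in the gas phase on the substituted carbon at substituted carbon path, -86.8 kcal/mol, and that on the substituted carbon at unsubstituted carbon path, -86.6 kcal/mol, are about the same. To close the board, the barrier in electronic energy above the separated molecules at B3LYP-D3(BJ)/def2-SVP in the gas phase on the substituted carbon at substituted carbon path, -1.8 kcal/mol, is lower than that on the substituted carbon at unsubstituted carbon path, -0.7 kcal/mol.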